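I read the drawing: `Clc1cccc([N:3]=[N+:7]=[N-:8])c1.c1coc([C:2]#[CH:4])n1>>Clc1cccc(-[n:3]2[n:7][n:8][c:2](-c3ncco3)[cH:4]2)c1`. N3 is the azide nitrogen that carries the benzene ring with its chlorine. N8 is the open end of the azide. C4 is the alkyne carbon with a hydrogen on it. C2 is the alkyne carbon that carries the oxazole ring.

As drawn, from left to right, this step is a 1,3-dipolar cycloaddition of an azide to an alkyne.

Two bonds form, N3-C4 and N8-C2. At the transition state the reacting atoms make a ring of five atoms. Now I try the forecaster's line of thought from these structures. The forecaster reasoned that the chlorine would help the azide only marginally. It thought that the oxazole ring would polarise the alkyne and activate it a little. It expected contact between the aryl group on N3 and the oxazole ring on C2 to push the barrier up, but it was mistaken about that contact: N3 bonds to C4, not to C2, so the two groups lie too far apart to touch. Then I go to the far end of the step. The forecaster reasoned that an alkyne pi bond and the azide's pi system would turn into two sigma bonds within a new ring. It expected conjugation of that ring with both aryl groups to add a little.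

Time to pin down what I mean by an energy. I work in one frame: the setting, unless another is named: electronic energy, ωB97M-V/def2-TZVP//B3LYP-D3(BJ)/def2-SVP, the gas phase, with a barrier measured from the separated molecules. The saddle point stands at a 19.5 kcal/mol barrier in electronic energy above the separated molecules at ωB97M-V/def2-TZVP//B3LYP-D3(BJ)/def2-SVP in the gas phase. The blind forecast of 26.0 kcal/mol for the barrier in electronic energy above the separated molecules at ωB97M-V/def2-TZVP//B3LYP-D3(BJ)/def2-SVP in the gas phase turned out 6.5 kcal/mol too high.

That is the bare electronic number, so I go through the other kinds one at a time. Zero-point energy comes in, and I have a 20.0 kcal/mol barrier in electronic energy with zero-point energy above the separated molecules at ωB97M-V/def2-TZVP//B3LYP-D3(BJ)/def2-SVP in the gas phase. On the geometry's own level, at B3LYP-D3(BJ)/def2-SVP in the gas phase, electronic energy with zero-point energy in place of electronic energy moves the barrier, counted from the separated molecules, by 0.5 kcal/mol: the two values count as about the same. Next I take enthalpy, which gives a 19.8 kcal/mol barrier in enthalpy above the separated molecules at ωB97M-V/def2-TZVP//B3LYP-D3(BJ)/def2-SVP in the gas phase. The matching step on the geometry's level is this one: at B3LYP-D3(BJ)/def2-SVP in the gas phase, enthalpy in place of electronic energy moves the barrier, counted from the separated molecules, by 0.3 kcal/mol: the two values count as about the same.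

Now the free energy. The free energy of activation is the gap in free energy between the saddle point and the separated molecules, at a stated temperature and standard state. The harmonic treatment gives a 31.5 kcal/mol barrier in free energy (harmonic, 1 atm) above the separated molecules at ωB97M-V/def2-TZVP//B3LYP-D3(BJ)/def2-SVP in the gas phase. I note the shift too: at B3LYP-D3(BJ)/def2-SVP in the gas phase, free energy (harmonic, 1 atm) in place of electronic energy raises the barrier, counted from the separated molecules, by 12.0 kcal/mol. Changing the standard state leaves a 29.7 kcal/mol barrier in free energy (harmonic, 1 M) above the separated molecules at ωB97M-V/def2-TZVP//B3LYP-D3(BJ)/def2-SVP in the gas phase. Then I treat the low modes differently. That brings a 33.4 kcal/mol barrier in free energy (low modes after Grimme, 1 atm) above the separated molecules at ωB97M-V/def2-TZVP//B3LYP-D3(BJ)/def2-SVP in the gas phase. Once again I note the shift: at B3LYP-D3(BJ)/def2-SVP in the gas phase, free energy (low modes after Grimme, 1 atm) in place of electronic energy raises the barrier, counted from the separated molecules, by 13.9 kcal/mol. The last entry for this kind of energy is a 31.5 kcal/mol barrier in free energy (low modes after Grimme, 1 M) above the separated molecules at ωB97M-V/def2-TZVP//B3LYP-D3(BJ)/def2-SVP in the gas phase.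

I go back to electronic energy and change the method. Keeping the structures of the saddle point and of the minima on both sides as B3LYP-D3(BJ)/def2-SVP gave them, the barrier in electronic energy above the separated molecules in the gas phase is 14.3 kcal/mol at B3LYP-D3(BJ)/def2-SVP, 18.4 kcal/mol at B3LYP/6-31G(d), 22.2 kcal/mol at M06-2X/def2-TZVP and 19.5 kcal/mol at ωB97M-V/def2-TZVP. I take the two shifts in turn. Going from B3LYP-D3(BJ)/def2-SVP to B3LYP/6-31G(d)//B3LYP-D3(BJ)/def2-SVP, in electronic energy in the gas phase, raises the barrier, counted from the separated molecules, by 4.1 kcal/mol. Going from B3LYP-D3(BJ)/def2-SVP to M06-2X/def2-TZVP//B3LYP-D3(BJ)/def2-SVP, in electronic energy in the gas phase, raises the barrier, counted from the separated molecules, by 7.9 kcal/mol.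

Where does the step lead? The path delivers a reaction energy that comes to -69.9 kcal/mol in electronic energy between the minima at the two ends of the path at ωB97M-V/def2-TZVP//B3LYP-D3(BJ)/def2-SVP in the gas phase. The geometry's own level has a reaction energy that comes to -66.5 kcal/mol in electronic energy between the minima at the two ends of the path at B3LYP-D3(BJ)/def2-SVP in the gas phase. I finish with a reaction energy that comes to -74.9 kcal/mol in electronic energy between the separate, relaxed molecules of the two sides at ωB97M-V/def2-TZVP//B3LYP-D3(BJ)/def2-SVP in the gas phase. The blind forecast of -60.0 kcal/mol for the reaction energy in electronic energy between the separate, relaxed molecules of the two sides at ωB97M-V/def2-TZVP//B3LYP-D3(BJ)/def2-SVP in the gas phase turned out 14.9 kcal/mol too high.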